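`FC(F)(F)[C:6]#[N+:3][O-:8].c1coc([C:4]#[N:9])n1>>FC(F)(F)[c:6]1[n:3][o:8][c:4](-c2ncco2)[n:9]1`

`[CH:6]#[N+:3][O-:8].c1coc([C:4]#[N:9])n1>>c1coc(-[c:4]2[o:8][n:3][cH:6][n:9]2)n1`

Taken from left to right as drawn, the one reaction is a 1,3-dipolar cycloaddition of a nitrile oxide to a cyano group and so is the other.

The single change between the two structures lies on C6: the trifluoromethyl member carries a trifluoromethyl group there, the hydrogen member a hydrogen atom. On the left-hand side of each reaction stand two separate molecules. One is the nitrile oxide, the chain C6, N3, O8, in which C6 and N3 are joined by a triple bond, N3 bears a positive formal charge and O8 a negative one. The other holds the cyano group, made up of C4 and N9, with C4 attached to a five-membered ring of one oxygen, one nitrogen and three carbon atoms. On the right-hand side of each reaction stands one molecule. It contains a new ring of five atoms, C6, N3, O8, C4 and N9, and two bonds that the left-hand side lacks: C6-N9 and O8-C4. No connection between atoms is gone. C6-N3 and N9-C4, triple on the left-hand side, are double bonds of the new ring on the right-hand side, and the formal charges have disappeared. The varied group is attached directly to C6, an atom whose bonds change: at the left to the carbon of the nitrile oxide, at the right to a carbon of the new ring.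

Both reaction energies are defined alike: the difference between the separate, relaxed molecules of the two sides, with the left-hand side subtracted; what is compared throughout is the electronic reaction energy at B3LYP-D3(BJ)/def2-SVP; reaction energies are ranked with their signs, the more negative being the lower, and not ranked at 1.0 kcal/mol or less apart; the same structures, those optimised in the gas phase, are used in both media.

In the gas phase, -59.6 kcal/mol is computed as the reaction energy of the trifluoromethyl member, -57.0 kcal/mol as that of the hydrogen member: the trifluoromethyl member is lower in reaction energy by 2.6 kcal/mol.

The reaction energies in a conductor-like polarizable continuum model of toluene are -59.1 kcal/mol (the trifluoromethyl member) and -55.9 kcal/mol (the hydrogen member): the trifluoromethyl member is lower in reaction energy by 3.2 kcal/mol.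

The difference, the hydrogen member's reaction energy less the trifluoromethyl member's, is itself a reaction energy: that of a formal exchange, the hydrogen member's reaction run forwards and the trifluoromethyl member's run backwards.

As the medium changes, the trifluoromethyl member's reaction energy shifts by +0.5 kcal/mol, the hydrogen member's by +1.1 kcal/mol; the difference was +2.6 kcal/mol and becomes +3.2 kcal/mol: a change of 0.6 kcal/mol.

For 60 pairs from 45 reactions of the class, the median sizes are 1.9 kcal/mol for the shift of a reaction energy and 0.4 kcal/mol for the change of a difference; in eight pairs out of ten the change stays at 0.6 kcal/mol or less; a lower member can be named in the gas phase in 39 pairs: in the conductor-like model of toluene the same member is lower in 37, the other in none, and the call is too close in 2; this pair was itself counted.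

Given a further pair from this class, no correction is applied: the difference in the gas phase is taken over in the conductor-like model of toluene, and eight times out of ten that misses by 0.6 kcal/mol or less; in 37 of the 39 ranked pairs the lower member stays the same; the 0.4 kcal/mol of a difference compares with 1.9 kcal/mol for a reaction energy on its own: at least double; the 0.6 kcal/mol reflects how the differences scatter, not how accurate the continuum model is.

Carried over unchanged, this pair's difference would be off by 0.6 kcal/mol, within the 0.6 kcal/mol allowed; in the gas phase as in the conductor-like model of toluene, the lower reaction energy belongs to the trifluoromethyl member.

How often such an estimate holds was counted on some computed cases of the class; for further cases it may hold less often.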